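What the forecaster had in view was limited to the drawn structures, the bonds that change, and the level and medium of the calculation; no energy, no distance and no bond order was available to it. The reactant `[CH-:8]=[N+:4]=[C:3](N)[CH2:9]N` is drawn with a formal negative charge on the terminal carbon C8 and a formal positive charge on N4, which is doubly bonded both to C8 and to C3. C3 carries an amino group and is joined to C9, a saturated carbon that bears a second amino group and the hydrogen H9. In the product `C=N/C(N)=C\N` the formal charges are gone. With labels the step is written `N[C:3](=[N+:4]=[CH-:8])[CH2:9]N>>N/[C:3]([N:4]=[CH2:8])=[CH:9]/N`. C9-H9 breaks and C8-H9 forms, so the step is an intramolecular shift of one hydrogen from carbon to carbon.

From these structures the forecaster reasoned that C8 would act as a strong base. It thought that the hydrogen on C9 would have no marked acidity of its own, and that its departure would be driven by the basicity of C8. The product was expected to lie well below the charge-separated reactant in energy. The forecaster argued that such a downhill transfer to such a base should reach its transition state before the midpoint. At that point the breaking bond should be only somewhat stretched, and the forming bond should still be long. The forecaster pictured a small ring of reacting atoms that would force a bent path for the hydrogen, and it reasoned that the barrier would be set by this geometric cost of the ring and not by bond breaking. It therefore expected a moderate barrier.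

The calculation can now be taken item by item, beginning with the geometry. In the optimised saddle point the reacting atoms C9, C3, N4, C8 and H9 form a ring of five atoms, and the path runs in one stage. The bond that is given up starts from a C9-H9 distance of 1.11 Å at the reactant end of the path. At the saddle point the optimised structure has a C9-H9 distance of 1.36 Å at the transition state. For this distance, the forecast of 1.35 Å for C9-H9 was 0.01 Å too short, which counts as a hit. The other contact of the migrating hydrogen appears as a C8-H9 distance of 1.56 Å, and it ends as a C8-H9 distance of 1.10 Å at the product end of the path. The blind forecast of 1.45 Å for C8-H9 at the transition state was 0.11 Å too short, which counts as a hit.

The motion across the saddle point is identified by a single imaginary frequency of 1413i cm-1. Within that mode, of the stretching of the two forming and breaking bonds in the imaginary mode, C8-H9 makes up 52%.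

How far the electronic reorganisation has come is a separate question from the distances, and it requires a convention: the charges are IAO charges and the bond orders are of Wiberg's kind, in the IAO basis, at B3LYP-D3(BJ)/def2-SVP. On that footing the saddle point shows C9-H9 with a bond order of 0.51 at the transition state and C8-H9 with a bond order of 0.41. The heavy-atom frame of the ring takes part as well, with C3-C9 with a bond order of 1.18 and C3-N4 with a bond order of 1.30. Expressed as progress, on average the two forming and breaking bonds stand at 44% of their change in bond order. As to the location of the saddle point along the path, the blind forecast that the transition state would be early does not hold: the transition state is central.

The energies remain. Their convention is as follows: energies are given in electronic energy at ωB97M-V/def2-TZVP//B3LYP-D3(BJ)/def2-SVP in the gas phase, unless something else is named, and a barrier is counted from the minimum at the reactant end of the path. Between the two minima the computed path has a reaction energy of -25.2 kcal/mol in electronic energy between the minima at the two ends of the path at ωB97M-V/def2-TZVP//B3LYP-D3(BJ)/def2-SVP in the gas phase. The height of the saddle point was evaluated with three functionals on one set of geometries. Two of them give a barrier in electronic energy above the minimum at the reactant end of the path at B3LYP-D3(BJ)/def2-SVP in the gas phase that comes to 27.6 kcal/mol and a barrier in electronic energy above the minimum at the reactant end of the path at M06-2X/def2-TZVP//B3LYP-D3(BJ)/def2-SVP in the gas phase that comes to 29.5 kcal/mol. The third functional yields a barrier in electronic energy above the minimum at the reactant end of the path at ωB97M-V/def2-TZVP//B3LYP-D3(BJ)/def2-SVP in the gas phase that comes to 26.8 kcal/mol. Against this value, the blind forecast of 22.0 kcal/mol for the barrier in electronic energy above the minimum at the reactant end of the path at ωB97M-V/def2-TZVP//B3LYP-D3(BJ)/def2-SVP in the gas phase was 4.8 kcal/mol too low.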